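`[Cl:9][C:6][Cl:4].C[Si](C)(C)C[C:5]#[C:1]C(F)(F)F`

If I swap the group on C5 of a trifluoromethyl alkyne, how much of the barrier to adding a carbene moves with it?

Take the member with the (trimethylsilyl)methyl group on C5: `[Cl:9][C:6][Cl:4].C[Si](C)(C)C[C:5]#[C:1]C(F)(F)F>>C[Si](C)(C)C[C:5]1=[C:1](C(F)(F)F)[C@@:6]1([Cl:9])[Cl:4]`. Reading it from left to right, the carbene `[Cl:9][C:6][Cl:4]` brings one carbon, C6, with two chlorines on it, Cl9 and Cl4. The alkyne `C[Si](C)(C)C[C:5]#[C:1]C(F)(F)F` offers C5 and C1, joined by a triple bond, with the trifluoromethyl group on C1. C6 bonds to both alkyne carbons: C6-C5 forms, C6-C1 forms, and no bond is drawn as breaking. C5-C1 is drawn triple on the left and double on the right. The product `C[Si](C)(C)CC1=C(C(F)(F)F)C1(Cl)Cl` carries a three-membered ring, with two chlorines on one ring carbon and a double bond between the other two.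

All seven members do this same job, with the same carbene and the same trifluoromethyl end. Only the group on C5 differs. It sits directly on one of the two alkyne carbons that take up C6, and C1 carries the same group throughout.

I sort the members by the atom of the group that is bonded to C5. Four members have a methylene there: the (trimethylsilyl)methyl, (methoxycarbonyl)methyl, propyl and isobutyl members. In these, what differs sits one atom out from that methylene: a silicon atom, an ester carbon, or a plain carbon chain, as in `COC(=O)C[C:5]#[C:1]C(F)(F)F` and `CC(C)C[C:5]#[C:1]C(F)(F)F`. Two members have a branched carbon with one hydrogen on C5: the isopropyl member `CC(C)[C:5]#[C:1]C(F)(F)F`, with two methyl groups on that carbon, and the dimethoxymethyl member `COC([C:5]#[C:1]C(F)(F)F)OC`, with two methoxy groups on it. One member, the 3-fluorophenyl member `Fc1cccc([C:5]#[C:1]C(F)(F)F)c1`, puts a benzene ring carbon directly on C5, with the fluorine in the meta position.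

Those three kinds of neighbour are what the drawings give me. The drawings stay silent on the height of the barrier, and that is the next thing to ask: how high is it for each member?

For the energies, energies are given in electronic energy at ωB97M-V/def2-TZVP//B3LYP-D3(BJ)/def2-SVP in the gas phase, unless something else is named, and a barrier is counted from the complex of the two partners. Start with one methylene member and the ring member: the barrier in electronic energy above the complex of the two partners at ωB97M-V/def2-TZVP//B3LYP-D3(BJ)/def2-SVP in the gas phase for the (trimethylsilyl)methyl member, 9.3 kcal/mol, and that for the 3-fluorophenyl member, 9.3 kcal/mol, are about the same. The next pair joins a methylene member to a branched one, and the barrier in electronic energy above the complex of the two partners at ωB97M-V/def2-TZVP//B3LYP-D3(BJ)/def2-SVP in the gas phase for the (methoxycarbonyl)methyl member, 8.5 kcal/mol, and that for the isopropyl member, 7.7 kcal/mol, are about the same. Another such pair: the barrier in electronic energy above the complex of the two partners at ωB97M-V/def2-TZVP//B3LYP-D3(BJ)/def2-SVP in the gas phase for the propyl member, 8.0 kcal/mol, and that for the dimethoxymethyl member, 7.5 kcal/mol, are about the same. That leaves the last methylene member, with a barrier of 8.2 kcal/mol in electronic energy above the complex of the two partners at ωB97M-V/def2-TZVP//B3LYP-D3(BJ)/def2-SVP in the gas phase for the isobutyl member. For the whole set of groups on C5, the calculation finds a range of 1.8 kcal/mol between the lowest and the highest value of the barrier in electronic energy above the complex of the two partners at ωB97M-V/def2-TZVP//B3LYP-D3(BJ)/def2-SVP in the gas phase in the series.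

What else moves from member to member? I take one quantity at a time, beginning with the energy released on closing the ring. Ring closure brings a reaction energy of -64.7 kcal/mol in electronic energy between the minima at the two ends of the path at ωB97M-V/def2-TZVP//B3LYP-D3(BJ)/def2-SVP in the gas phase for the 3-fluorophenyl member. Alongside that stands a reaction energy of -62.7 kcal/mol in electronic energy between the minima at the two ends of the path at ωB97M-V/def2-TZVP//B3LYP-D3(BJ)/def2-SVP in the gas phase for the dimethoxymethyl member. Then comes a reaction energy of -61.9 kcal/mol in electronic energy between the minima at the two ends of the path at ωB97M-V/def2-TZVP//B3LYP-D3(BJ)/def2-SVP in the gas phase for the (methoxycarbonyl)methyl member.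

Now the geometry at the top of the climb. Where does C6 sit relative to the two alkyne carbons? For the member drawn at the start, C6-C1 at the transition state of the (trimethylsilyl)methyl member, 2.57 Å, is longer than C6-C5, 2.12 Å. Within the branched pair, C6-C1 at the transition state of the dimethoxymethyl member, 2.71 Å, is longer than C6-C5, 2.17 Å, and C6-C1 at the transition state of the isopropyl member, 2.62 Å, is longer than C6-C5, 2.17 Å. On the ring member's side, C6-C5 at the transition state of the 3-fluorophenyl member, 2.20 Å, is shorter than C6-C1, 2.64 Å.

How much of each new bond exists at that point? For bond changes and charges, bond orders are Wiberg bond orders in the IAO basis and charges are IAO charges, at B3LYP-D3(BJ)/def2-SVP. The short answer from the optimised structures is that the transition state is early in all seven members. In numbers, on average the two forming bonds stand at 26% of their change in bond order at the transition state of the (trimethylsilyl)methyl member, and on average the two forming bonds stand at 22% of their change in bond order at the transition state of the dimethoxymethyl member. Bond by bond in the dimethoxymethyl case, C6-C5 stands at 26% of its change in bond order, and C6-C1 stands at 19% of its change in bond order.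

How evenly do the two new bonds grow? The computed values include a synchronicity of 0.91 at the transition state of the (trimethylsilyl)methyl member, a synchronicity of 0.88 at the transition state of the 3-fluorophenyl member and a synchronicity of 0.85 at the transition state of the dimethoxymethyl member.

The last quantity is the charge on the carbon that carries the group, the one spot every member changes directly. Three of the methylene members give C5 with a charge of 0.05 e at the reactant end of the path for the (trimethylsilyl)methyl member, C5 with a charge of 0.05 e at the reactant end of the path for the (methoxycarbonyl)methyl member and C5 with a charge of 0.05 e at the reactant end of the path for the propyl member. The fourth has C5 with a charge of 0.05 e at the reactant end of the path for the isobutyl member, and the ring member has C5 with a charge of 0.04 e at the reactant end of the path for the 3-fluorophenyl member. The branched pair gives C5 with a charge of 0.04 e at the reactant end of the path for the isopropyl member and C5 with a charge of 0.02 e at the reactant end of the path for the dimethoxymethyl member. Laid beside the barriers, across the series the barrier in electronic energy above the complex of the two partners at ωB97M-V/def2-TZVP//B3LYP-D3(BJ)/def2-SVP in the gas phase shows no usable straight-line relation with the charge on C5 at the reactant end of the path.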